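`COC(=O)[C:8](C#N)=[N+:5]=[N-:1].O=[N+]([O-])[CH:4]=[CH2:9]`

The bonds to be made are C8-C9 and N1-C4, in the reaction `COC(=O)[C:8](C#N)=[N+:5]=[N-:1].O=[N+]([O-])[CH:4]=[CH2:9]>>COC(=O)[C@:8]1(C#N)[N:5]=[N:1][C@@H:4]([N+](=O)[O-])[CH2:9]1`. No bond breaks as drawn: C8-N5 drops to a single bond, C9-C4 drops to a single bond, and N5-N1 is drawn double on both sides. The diazo compound `COC(=O)[C:8](C#N)=[N+:5]=[N-:1]` carries three reacting atoms in a row: C8, which bears the methyl ester group and the cyano group, then N5 with a formal positive charge, then N1 with a formal negative charge. The nitroalkene `[CH2:9]=[CH:4][N+](=O)[O-]` brings two carbons: C4, which bears the nitro group and one hydrogen, and C9, a methylene end. The two termini of the diazo chain each take one of these carbons: C8 takes C9, and N1 takes C4. Counting around, the product `COC(=O)[C@@:8]1(C#N)[CH2:9][C@H:4]([N+](=O)[O-])[N:1]=[N:5]1` closes a five-membered ring of C8, N5, N1, C4 and C9. N5 and N1 share the one double bond of that ring and carry no formal charge, and C9 keeps its two hydrogens. The nitro group thus ends on the ring carbon next to N1, while the ester and cyano groups share the ring carbon next to N5. C8 now has four neighbours: the ester carbon, the cyano carbon, N5 and C9. C4 also has four: the nitro nitrogen, its hydrogen, C9 and N1. Both are stereocentres in the product as drawn. All of these changes belong to one step, and at its saddle point the reacting atoms form a ring of five atoms, with the ester carbonyl group turned s-trans to the C8-N5 bond beside it. What remains to ask of this step is the height of its barrier.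

No structure was relaxed in a solvent: each number there rests on single points at the gas-phase geometries and is set against the gas phase; energies are electronic, at B3LYP-D3(BJ)/def2-SVP, the barrier counted from the complex of the two partners; 0.5 kcal/mol or less counts as about the same. For this step the calculation finds a barrier of 24.5 kcal/mol in the gas phase. With the conductor-like model, acetonitrile lowers the barrier by 3.0 kcal/mol; toluene lowers it by 1.5 kcal/mol. With SMD, acetonitrile lowers the barrier by 3.4 kcal/mol; toluene lowers it by 1.6 kcal/mol. The conductor-like model and SMD lie within 0.5 kcal/mol of each other in the barrier, for each solvent. The ester, cyano and nitro groups lie outside the five reacting atoms and stay attached as drawn on both sides of the arrow. By charge is meant the IAO charge. The labelled atoms are C8, N5 and N1 of the diazo compound and C4 and C9 of the nitroalkene: at them C8-C9 forms, N1-C4 forms, C8-N5 drops to a single bond, C9-C4 drops to a single bond, and N5-N1 stands drawn double on both sides. The labelled atoms bear 0.18 e less charge, whatever its sign, at the transition state than at the reactant end of the path. Of every 100 steps computed alike whose labelled atoms bear over 0.10 e less charge, signs aside, at the transition state, acetonitrile in the conductor-like model lowers the barrier in 31, leaves it about the same in 36 and raises it in 33: this step is one of the 31 with the lower barrier; in SMD acetonitrile lowers this step's barrier.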